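Start with the groups that sit on the reacting atoms, and read them off the reaction as drawn: `FC(F)(F)[C:8]1=[C:1](c2ccncc2)[C@H:4]2CC[C@@H:9]1[C:3]2=[O:7]>>[O+:7]#[C-:3].FC(F)(F)[C:8]1=[CH:9]CC[CH:4]=[C:1]1c1ccncc1`. As drawn, from left to right, this step is a cheletropic loss of carbon monoxide from a cyclic ketone to a diene.

What does the reactant hold? C8 bears the trifluoromethyl group, and C1 bears a pyridyl group, joined through the ring carbon opposite its nitrogen. These two atoms share the drawn double bond. C4 is bonded to C1, and C9 is bonded to C8. Each of C4 and C9 carries one hydrogen and one methylene group, and the two methylene groups are bonded to each other. And what links C4 to C9 across the molecule? The carbonyl carbon C3, which bears O7. You are looking at a bicyclic ketone: a six-membered ring of C1, C8, C9, the two methylene carbons and C4, spanned by a one-carbon bridge.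

Which bonds change? C4-C3 breaks and C9-C3 breaks, the two bonds that hold the bridge in place. C3 and O7 stay bonded and depart as carbon monoxide, `[C-:3]#[O+:7]`, where C3-O7 is drawn as a triple bond, with a positive formal charge on O7 and a negative one on C3. In the ring, C4-C1 rises to a double bond, C8-C9 rises to a double bond, and C1-C8 drops to a single bond.

What is new in the diene, `FC(F)(F)[C:8]1=[CH:9]CC[CH:4]=[C:1]1c1ccncc1`? The six-membered ring has lost its bridge and now holds two double bonds, joined through C1-C8, with C4 and C9 at the ends of the diene, each bearing one hydrogen.

Both barriers are electronic energies in the gas phase, counted from the reactant at its lowest located minimum, on geometries from B3LYP-D3(BJ)/def2-SVP. This step's barrier reads 34.8 kcal/mol at M06-2X/def2-TZVP and 37.3 kcal/mol at ωB97M-V/def2-TZVP, a move by +2.5 kcal/mol. Over 378 steps of the class, computed alike, that change has a median of +2.4 kcal/mol; its middle eight tenths run from +2.0 kcal/mol to +2.7 kcal/mol: this step lies inside that span. Add the class's median to a barrier at M06-2X/def2-TZVP: in eight of ten or more of these steps the sum lay within 0.4 kcal/mol of the barrier at ωB97M-V/def2-TZVP; on a next step of the class allow for as much. On this step itself 34.8 kcal/mol with the median added gives 37.2 kcal/mol, 0.1 kcal/mol from the 37.3 kcal/mol at ωB97M-V/def2-TZVP: within that allowance.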